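I begin with what is drawn: `[C@@H]12[C@@H](C)CC[C@@]32C(C)=CC([C@@]([C@H](C3)C(OC)=O)(C1)[OH:1])=O.CC(C)[C:5](=O)[n+:8]1ccc(N2CCCC2)cc1.CC(C)C([O-:9])=O>>CC1=CC(=O)[C@]2([C@H](C[C@]31CC[C@H](C)[C@@H]3C2)C(OC)=O)[O:1][C:5](C(C)C)=O.C(C)(C)C([OH:9])=O.C1CCCN1c1cc[n:8]cc1`

The forecaster thought that O1 would attack C5 and that O9 would take H1 as a general base. The forecaster had the structures, the bonds that change, the method and what was asked, but no number. The forecaster pictured a tight ion pair on the reactant side, with the isobutyrate close to the charged ring. It reasoned that the step would have to partly dismantle that pairing. The forecaster argued that the pyrrolidine group would make the acyl pyridinium a less eager electrophile. It thought that the carbonyl groups near the tertiary hydroxyl would make that alcohol less nucleophilic. The forecaster expected the branching of the isobutyryl group to hinder approach to C5. These factors should raise the barrier above that of a simple alcohol with an acetyl donor. The forecaster reasoned that the strong base in close contact would pull the other way, and that the neutralising of charge would do the same. It concluded with one figure for the barrier.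

The forecaster then turned to the bonds. It expected O1-C5 in the transition structure to be long beside a finished ester bond, because the tertiary centre should resist close approach. The forecaster reasoned that the carboxylate would be a strong base and that attack would need alkoxide character. It expected H1 to be shifted substantially toward O9, so O1-H1 should be stretched past a normal alcohol length.

I commit to the drawing now. The drawing shows an acyl transfer from an acyl pyridinium ion to an alcohol, with a carboxylate taking the proton. In the reactants N8 is bonded to C5, and O1 is bonded to H1. In the products O1-C5 is a new bond, the former H1 sits on O9, and N8 carries no acyl group.

Now the calculation. Behind both geometries and energies stands a neural network potential named OrbMol v2. The potential imitates ωB97M-V/def2-TZVPD. A small network taught on related steps at the potential's target DFT level corrected each electronic energy. Values are gas-phase electronic energy, measured from the path's first minimum; at the start of the path the molecules form one complex.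

How high is this step? The climb comes out as a 12.2 kcal/mol barrier. The blind guess of 16.0 kcal/mol for the barrier ended up 3.8 kcal/mol too high. For the whole step I note an energy change of -19.6 kcal/mol between the minima at either end, the products lying together as one complex. The barrier starts from one conformer and arrangement of the partners, and a lower one is not ruled out.

On to the bonds, one at a time. GFN2-xTB gave the Wiberg bond orders.

I take the leaving nitrogen. I read C5-N8 measuring 1.47 Å at the reactant end. Next comes C5-N8 measuring 1.51 Å in the transition state, with a bond order of 0.86 for C5-N8.

I move to the oxygen that receives the proton. I note H1-O9 measuring 1.18 Å at the transition state, with a bond order of 0.47 for H1-O9. Beside that stands H1-O9 measuring 0.98 Å at the path's product end.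

Now the bond from O1 to the acyl carbon. I read O1-C5 measuring 1.34 Å at the path's end. The computed structure shows a bond order of 0.32 for O1-C5 at the saddle and O1-C5 measuring 1.98 Å at the saddle. The guess of 1.70 Å for O1-C5 ended up 0.28 Å too short.

That leaves the hydroxyl bond. I read O1-H1 measuring 1.01 Å at the start of the path. The computed structure has a bond order of 0.35 for O1-H1 in the transition structure and O1-H1 measuring 1.24 Å at the transition state. The guess of 1.20 Å for O1-H1 was 0.04 Å too short. Electronic energies include no zero-point energy, while a hydrogen moves in this step. The drawing leaves out a hydrogen bond from the former H1 to a carbonyl oxygen (four bonds from O1), present at the end. At the end of this path the pyridine has left the carbon; a shallow tetrahedral adduct on the way is not ruled out at the reference level.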